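`FC(F)(F)/[CH:9]=[CH:5]/[CH:4]=[CH2:2].Fc1cccc(C[CH:8]=[O:6])c1`

The two reactions differ at one position only: C9 of the diene carries a trifluoromethyl group in `C=C/C=C/C(F)(F)F` and a chloro group in `C=C/C=C/Cl`. Both dienes meet the same partner, `Fc1cccc(C[CH:8]=[O:6])c1`, and the trifluoromethyl case runs as `FC(F)(F)/[CH:9]=[CH:5]/[CH:4]=[CH2:2].Fc1cccc(C[CH:8]=[O:6])c1>>Fc1cccc(C[C@@H:8]2[CH2:2][CH:4]=[CH:5][C@@H:9](C(F)(F)F)[O:6]2)c1`. The chloro case is drawn as `Cl/[CH:9]=[CH:5]/[CH:4]=[CH2:2].Fc1cccc(C[CH:8]=[O:6])c1>>Fc1cccc(C[C@H:8]2[CH2:2][CH:4]=[CH:5][C@H:9](Cl)[O:6]2)c1`. Reading the labels, C2 at one end of the diene bonds to the carbonyl carbon C8, and C9 at the other end bonds to the carbonyl oxygen O6, so two new bonds close a six-membered ring. In the same step C4-C5 rises to a double bond, while C2-C4, C5-C9 and C8-O6 each drop to a single bond. The varied group stands directly on an atom that gains a bond, and the other new bond lies at the opposite end of the diene.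

What does the exchange do to the barrier? Does its mark appear at C9-O6 alone, or also at C2-C8? What charge sits on C9, and where does each step end?

The setting, unless another is named: electronic energy, ωB97M-V/def2-TZVP//B3LYP-D3(BJ)/def2-SVP, the gas phase, with a barrier measured from the separated molecules. From the chloro member to the trifluoromethyl member the barrier in electronic energy above the separated molecules at ωB97M-V/def2-TZVP//B3LYP-D3(BJ)/def2-SVP in the gas phase goes up by 2.6 kcal/mol, from 23.1 kcal/mol to 25.7 kcal/mol.

With the barriers in hand, the transition states come next. By bond order is meant the Wiberg bond order in the IAO basis, by charge the IAO charge, at B3LYP-D3(BJ)/def2-SVP. The group stands on C9. The bond to ask about next is C9-O6, and its length at each saddle point comes from the optimised structures. C9-O6 at the transition state of the chloro member, 2.07 Å, is longer than that bond at the transition state of the trifluoromethyl member, 2.01 Å. Then comes C2-C8, at the opposite end of the diene from the group. C2-C8 at the transition state of the trifluoromethyl member, 2.05 Å, is longer than that bond at the transition state of the chloro member, 2.01 Å. How do the two bonds stand against each other within a member? For the chloro member, C2-C8 is further along than C9-O6 at the transition state of the chloro member. For the location of the saddle point on the path, the transition state is central in both members.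

Now the atoms that carry the new bonds. At C9, bearing the group, the charge on C9 at the transition state of the trifluoromethyl member, -0.04 e, is more negative than that at the transition state of the chloro member, -0.01 e. For O6, its partner in that bond, the optimised structures have a charge of -0.44 e on O6 at the transition state of the trifluoromethyl member and a charge of -0.46 e on O6 at the transition state of the chloro member. At the carbons of the other new bond, the two members are about the same in the charge on C2 and the charge on C8, all at the transition state.

Where does each step end? The reaction energy in electronic energy between the separate, relaxed molecules of the two sides at ωB97M-V/def2-TZVP//B3LYP-D3(BJ)/def2-SVP in the gas phase for the chloro member, -33.5 kcal/mol, is lower than that for the trifluoromethyl member, -29.1 kcal/mol. Beside the barriers named above stands a second pair. The barrier in electronic energy above the separated molecules at B3LYP-D3(BJ)/def2-SVP in the gas phase for the trifluoromethyl member, 18.9 kcal/mol, is higher than that for the chloro member, 17.1 kcal/mol.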